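`[CH2:7]=[O+:5][O-:6].c1cc([CH:3]=[CH2:9])co1>>c1cc([C@@H:3]2[O:6][O:5][CH2:7][CH2:9]2)co1`

`[CH2:7]=[O+:5][O-:6].C1CC1[CH:3]=[CH2:9]>>C1CC1[C@H:3]1[O:6][O:5][CH2:7][CH2:9]1`

One class holds both reactions shown: taken from left to right as drawn, either one is a 1,3-dipolar cycloaddition of a carbonyl oxide to an alkene.

The single change between the two structures is the group on C3: a 3-furyl group in the 3-furyl member, a cyclopropyl group in the cyclopropyl member. On the left-hand side of each reaction stand two separate molecules, the same carbonyl oxide in both and an alkene that carries the group. The carbonyl oxide is a chain of three atoms, with C7 double-bonded to O5 and O5 single-bonded to O6; O5 has a positive formal charge and O6 a negative one. The alkene has its double bond between C3 and C9, and C9 is a methylene end. On the right-hand side of each reaction stands one molecule, free of formal charges. It contains a five-membered ring with two neighbouring oxygen atoms. The right-hand side has two bonds that the left-hand side lacks: C7-C9 and O6-C3. C7-O5 drops to a single bond, and C9-C3 drops to a single bond. The ring runs C3, O6, O5, C7, C9 and back to C3. On both sides the changed group stands directly on C3, an atom whose bonds change.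

Gas phase and electronic energy are common to the four reaction energies; reaction energies are ranked with their signs, the more negative being the lower, and not ranked at 1.0 kcal/mol or less apart; both reaction energies are defined alike: the difference between the separate, relaxed molecules of the two sides, with the left-hand side subtracted; the four numbers rest on the structures optimised at B3LYP-D3(BJ)/def2-SVP.

At M06-2X/def2-TZVP, -68.9 kcal/mol is computed as the reaction energy of the 3-furyl member, -72.0 kcal/mol as that of the cyclopropyl member: a difference of 3.1 kcal/mol, and the cyclopropyl member lies lower.

Taken at ωB97M-V/def2-TZVP, the reaction energy is -69.3 kcal/mol in the 3-furyl member's case and -72.0 kcal/mol in the cyclopropyl member's; the two differ by 2.7 kcal/mol, with the cyclopropyl member the lower.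

The difference, the cyclopropyl member's reaction energy less the 3-furyl member's, is what a formal exchange would cost or give: the cyclopropyl member's reaction forwards together with the 3-furyl member's backwards.

The 3-furyl member's reaction energy shifts by -0.4 kcal/mol between M06-2X/def2-TZVP and ωB97M-V/def2-TZVP; the cyclopropyl member's shifts by 0.0 kcal/mol; the difference between the two changes by 0.4 kcal/mol, from -3.1 kcal/mol to -2.7 kcal/mol.

From 175 reactions of this class 196 pairs were formed and counted: a pair's difference changes by a median of 0.3 kcal/mol, against 0.3 kcal/mol for a reaction energy alone, both as sizes; in eight pairs out of ten the change is 0.5 kcal/mol or less; a lower member is named at M06-2X/def2-TZVP in 128 pairs; at ωB97M-V/def2-TZVP that member stays lower in 121, gives way in none, and the call is too close in 7; this pair is part of that count.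

For one more pair from the class, carry the difference at M06-2X/def2-TZVP over unchanged; eight times out of ten the difference at ωB97M-V/def2-TZVP lies within 0.5 kcal/mol of that; the ranking is kept in 121 of 128 ranked pairs; single reaction energies are shifted no more than differences in this class: 0.3 kcal/mol against 0.3 kcal/mol in the median; agreement between the two settings is counted; the accuracy of either level is a separate matter.

In this pair the difference changes by 0.4 kcal/mol, within the rule's 0.5 kcal/mol; and the cyclopropyl member keeps the lower reaction energy from M06-2X/def2-TZVP to ωB97M-V/def2-TZVP.

How often such an estimate holds was counted on some computed cases of the class; for further cases it may hold less often.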